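The forecaster could see the drawn structures, the bonds that change and the method to be used. It could see no number of the calculation: no energy, no length, no bond order. The reactant is `C[C@@:1]1([NH2:7])C[C:4](=O)[N:2]1O`, a ring of four atoms. In it C1 carries a methyl group, the amino nitrogen N7 and the ring nitrogen N2. C4 is the ring carbonyl carbon and is bonded to N2, which bears a hydroxy group. The product is `C/[C:1](C[C:4](=O)[NH2:7])=[N:2]\O`, an open chain. Between the two drawings C1-N7 breaks, C4-N2 breaks and C4-N7 forms. C1-N2 rises to a double bond. The amino group sits on C1 in the reactant and on the carbonyl carbon C4 in the product, where it is part of a primary amide.

On the barrier, the forecaster reasoned that two strong bonds would have to give way while only one new bond formed. It thought that the amino nitrogen would have to reach the carbonyl carbon at an awkward angle across the small ring. The forecaster judged that the hydroxy group should make the ring nitrogen a better leaving group. It reasoned that the amino and methyl groups on C1 would steady any positive character growing there, but it was mistaken about the amino group, which is the group that leaves C1. The forecaster concluded that these helps would ease the cost but would leave it standing.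

On the geometry, the forecaster argued that one nitrogen would be trading one carbon partner for another. It expected the breaking bonds to be stretched to a like degree, with C1-N7 expected to be the longer of the two. The forecaster pictured a saddle point that would be neither reactant-like nor product-like.

Now the calculated saddle point, where the reacting atoms form a ring of four atoms. The geometry has lengths of 1.59 Å for C1-N7 and 2.14 Å for C4-N2 and 1.67 Å for C4-N7 at the transition state. Set side by side, C4-N2 at the transition state, 2.14 Å, is longer than C1-N7, 1.59 Å. For what follows on bonding, the bond orders are of Wiberg's kind, in the IAO basis and the charges are IAO charges, at B3LYP-D3(BJ)/def2-SVP on the data set's geometries. The calculation gives C1-N7 with a bond order of 0.80 at the transition state, C4-N2 with a bond order of 0.34 and C4-N7 with a bond order of 0.66. It also gives C1-N2 with a bond order of 1.10. On how far each bond has come: C1-N7 has made 22% of its change in bond order, and C4-N2 has made 70% of its change in bond order. For the new bond, C4-N7 has made 54% of its change in bond order. On the two breaking bonds: C4-N2 is further along than C1-N7 at the transition state. Over the set, on average the three forming and breaking bonds stand at 49% of their change in bond order at the transition state.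

The next question is how high the saddle point stands. For the energies, the level is B3LYP-D3/TZVP in the gas phase and the energies are given in electronic energy, unless something else is named; a barrier is counted from the reactant as the data set optimised it on its own. The energies are the RGD1 data set's own, at B3LYP-D3/TZVP; the set assigned the saddle point to this reaction with a trained classifier and reports no path followed from it at a DFT level; bond orders and charges are ours, at B3LYP-D3(BJ)/def2-SVP on the data set's geometries. The data set lists this step in the opposite direction: the side told here as the reactant is the one that it lists as the product, and the barrier told here is counted from the data set's own energies of the saddle point and of that side. The calculation gives a barrier of 51.2 kcal/mol in electronic energy at B3LYP-D3/TZVP in the gas phase (above the reactant as the data set optimised it on its own). For the ring opening as a whole it gives a reaction energy in electronic energy at B3LYP-D3/TZVP in the gas phase (between the molecules of the two sides, each as the data set optimised it on its own) that comes to -25.3 kcal/mol. The back reaction faces a 76.4 kcal/mol reverse barrier in electronic energy at B3LYP-D3/TZVP in the gas phase (above the product as the data set optimised it on its own).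

That leaves the verdicts, item by item. On the barrier: the blind forecast of 42.0 kcal/mol for the barrier in electronic energy at B3LYP-D3/TZVP in the gas phase (above the reactant as the data set optimised it on its own) lies 9.2 kcal/mol under the calculated value. On the bond from the amino nitrogen to C1: the blind forecast of 2.05 Å for C1-N7 at the transition state is 0.46 Å longer than the calculated value. On the ring amide bond: the forecast of 1.85 Å for C4-N2 is 0.29 Å shorter than the calculated value. On the position of the saddle point: the blind forecast that the transition state would be central holds: this is a central transition state.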